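I read the drawing first: `C[Si](C)(C)C[C:3]1=[CH:7][C@H:9]2O[C@@H:2]1[CH:1]=[CH:5]2>>C[Si](C)(C)C[C:3]#[CH:7].o1[cH:9][cH:5][cH:1][cH:2]1`. C3 carries the trimethylsilylmethyl group. C7 carries a hydrogen, and C3-C7 is a double bond of the ring. The oxygen bridge spans C2 and C9. C1 and C5 hold the other double bond.

As drawn, from left to right, this step is a retro-Diels-Alder loss of an alkyne from a 7-oxanorbornadiene to a furan.

Two bonds must break: C9-C7 and C2-C3. C3-C7 becomes the triple bond of the alkyne. C9-C5 and C1-C2 rise to double bonds, and C5-C1 drops to a single bond inside the furan.

What would one expect from these structures alone? The forecaster reasoned that the regained furan ring would lower both the barrier and the reaction energy. It judged that the trimethylsilylmethyl group would give no significant help. It reasoned that the alkyne would be a poor sink for the electrons of the two breaking bonds. The forecaster thought that adding furan to an unactivated alkyne would release energy, so the reverse direction should cost energy. The forecaster concluded that the step should be uphill in electronic energy.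

Now I need numbers. I fix the terms once: energies are given in electronic energy at ωB97M-V/def2-TZVP//B3LYP-D3(BJ)/def2-SVP in the gas phase, unless something else is named, and a barrier is counted from the reactant at its lowest located minimum. The saddle point stands at a barrier in electronic energy above the reactant at its lowest located minimum at ωB97M-V/def2-TZVP//B3LYP-D3(BJ)/def2-SVP in the gas phase that comes to 40.8 kcal/mol. The blind forecast of 32.0 kcal/mol for the barrier in electronic energy above the reactant at its lowest located minimum at ωB97M-V/def2-TZVP//B3LYP-D3(BJ)/def2-SVP in the gas phase was 8.8 kcal/mol too low.

I move on to the next kind of energy. Zero-point energy gives a barrier in electronic energy with zero-point energy above the reactant at its lowest located minimum at ωB97M-V/def2-TZVP//B3LYP-D3(BJ)/def2-SVP in the gas phase that comes to 38.2 kcal/mol. The enthalpy count brings a barrier in enthalpy above the reactant at its lowest located minimum at ωB97M-V/def2-TZVP//B3LYP-D3(BJ)/def2-SVP in the gas phase that comes to 38.7 kcal/mol.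

The free energy of activation is the free-energy difference between the saddle point and the reactant, the quantity that governs the rate of the step. The harmonic treatment yields a barrier in free energy (harmonic, 1 atm) above the reactant at its lowest located minimum at ωB97M-V/def2-TZVP//B3LYP-D3(BJ)/def2-SVP in the gas phase that comes to 37.5 kcal/mol. Treating the low modes after Grimme, I get a barrier in free energy (low modes after Grimme, 1 atm) above the reactant at its lowest located minimum at ωB97M-V/def2-TZVP//B3LYP-D3(BJ)/def2-SVP in the gas phase that comes to 37.6 kcal/mol. Changing the standard state, I write down a barrier in free energy (harmonic, 1 M) above the reactant at its lowest located minimum at ωB97M-V/def2-TZVP//B3LYP-D3(BJ)/def2-SVP in the gas phase that comes to 37.5 kcal/mol. Its partner with the Grimme treatment is a barrier in free energy (low modes after Grimme, 1 M) above the reactant at its lowest located minimum at ωB97M-V/def2-TZVP//B3LYP-D3(BJ)/def2-SVP in the gas phase that comes to 37.6 kcal/mol.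

Where does the count start? Counting again, I read a barrier in electronic energy above the minimum at the reactant end of the path at ωB97M-V/def2-TZVP//B3LYP-D3(BJ)/def2-SVP in the gas phase that comes to 40.8 kcal/mol.

I turn to where the step leads. The path has a reaction energy of 7.4 kcal/mol in electronic energy between the minima at the two ends of the path at B3LYP-D3(BJ)/def2-SVP in the gas phase. I also get a reaction energy of 10.0 kcal/mol in electronic energy between the minima at the two ends of the path at ωB97M-V/def2-TZVP//B3LYP-D3(BJ)/def2-SVP in the gas phase. The fragments show a reaction energy of 12.4 kcal/mol in electronic energy between the separate, relaxed molecules of the two sides at ωB97M-V/def2-TZVP//B3LYP-D3(BJ)/def2-SVP in the gas phase. The blind forecast of 10.0 kcal/mol for the reaction energy in electronic energy between the separate, relaxed molecules of the two sides at ωB97M-V/def2-TZVP//B3LYP-D3(BJ)/def2-SVP in the gas phase was 2.4 kcal/mol too low.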